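`[Rh+2:2]<-1<-2<-3<-4(<-[n:4]5c(c6ccccc6c(n5)Nc5ccc(cc5)C)-c5[cH:5]c(ccc5)OC)([O:3]C(C)=[O:1])<-[cH]5[cH]4[cH]3[cH]1[cH-]25`

The organic partner is a phthalazine held on Rh2 through its ring nitrogen N4, with a methoxy-bearing aryl ring on the carbon beside N4 and a tolylamino group on the far side of the same ring: `[Rh+2:2]<-1<-2<-3<-4(<-[n:4]5c(c6ccccc6c(n5)Nc5ccc(cc5)C)-c5[cH:5]c(ccc5)OC)([O:3]C(C)=[O:1])<-[cH]5[cH]4[cH]3[cH]1[cH-]25>>[Rh+2:2]1<-2<-3<-4<-5(<-[cH]6[cH]2[cH-]3[cH]4[cH]56)(<-[O:3]=C([OH:1])C)<-[n:4]2c(c3c(cccc3)c(Nc3ccc(C)cc3)n2)-c2cccc([c:5]21)OC`. What happens here is a metalation of an aromatic carbon by rhodium, with the proton passed to a bound carboxylate. As drawn, Rh2-C5 and H5-O1 form, and C5-H5 breaks. The neural network potential OrbMol v2 yielded geometries and energies.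

What sits on the metal? The ligands of Rh2 at the start include cyclopentadienyl and acetate, and N4 of the phthalazine completes the set. The acetate holds Rh2 through O3 alone, and its other oxygen, O1, stays free. At the start C5 is within reach of Rh2, a contact that is not drawn. On the aryl ring, C5 lies between the carbon joined to the phthalazine and the carbon that carries the methoxy group.

A forecaster saw the structures, the kind of step and a remark on the starting form, and no number. It judged the metal cationic and electrophilic, with a plain cyclopentadienyl ring that left room around it. It reasoned that N4 held the aryl group near the metal and that the start already had C5 touching Rh2, with the costly approach already paid, leaving only a short proton shift from C5 to O1, an easy kind of move from such a minimum. It weighed the crowding at C5 against the methoxy oxygen's help in acidifying the hydrogen and strengthening the new metal-aryl bond, and it let these cancel. It then added a little for the aryl ring turning toward the plane of the phthalazine, where a peri hydrogen stood in the way. It pictured a product ring with acetic acid still on the metal through O3, where the strong metal-aryl bond and the new oxygen-hydrogen bond offset the lost carbon-hydrogen bond and the weaker hold of a neutral acid, while ring strain limited the gain to a mild release of energy. At the transition state it placed the metal-carbon bond nearly formed and the carbon-hydrogen bond substantially stretched.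

Now follow the atoms through the step, starting at the metal. At the outset Rh2-C5 is 2.41 Å, at the top 2.18 Å, at the finish 2.03 Å. The guess for Rh2-C5 in the transition structure, 2.19 Å, turned out 0.01 Å too long. What happens to the hydrogen? At the outset C5-H5 is 1.09 Å, at the top 1.27 Å. The guess for C5-H5 at the transition state, 1.36 Å, turned out 0.09 Å too long. H5-O1 is 1.38 Å at the top and 0.99 Å at the finish. Rh2-O3 runs from 2.03 Å through 2.07 Å at the top to 2.15 Å. The angle C5-H5-O1 measures 168° at the top, and the angle N4-Rh2-C5 goes from 77° at the top to 78° at the finish. The angle O3-Rh2-C5 measures 99° at the top.

What about the energy? OrbMol v2 approximates ωB97M-V/def2-TZVPD; a small network trained at that level on like steps corrected its electronic energies. The system bears one positive charge in all, and no counterion was included. Barriers count from the first minimum, as gas-phase electronic energy. The computation gives a 3.9 kcal/mol barrier. The barrier comes from a single initial conformer. On the barrier the forecaster said 10.5 kcal/mol, which is 6.6 kcal/mol too high. Opening the carboxylate chelate comes before this step and is not in the barrier. The electronic energies hold no zero-point energy, while a hydrogen moves in this step. Counted from the start, the final form is 11.3 kcal/mol lower, and the profile gives 15.2 kcal/mol for the reverse step. The guess of -4.0 kcal/mol for end minus start was 7.3 kcal/mol too high. Only this one step of the cycle was computed.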